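Notes on this step, for later. The forecaster saw the two structures, the bonds that change, the level and the medium, and it saw no number of the calculation: no energy, no length, no charge. Partner A is `O=[C:1]=[CH:2]F`, which bears C1 and C2, and partner B is `[O:8]=[CH:6]C(F)F`, which bears C6 and O8.

Reading the drawing first. C1 is doubly bonded to both C2 and its own oxygen, and C2 carries the fluorine. O8 is doubly bonded to C6, and C6 carries the difluoromethyl group. C2-C6 and C1-O8 are the two new bonds, while C2-C1 and C6-O8 each drop to a single bond. The product as drawn holds a four-membered ring with one oxygen in it and a carbonyl group on it.

The forecaster reasoned that C1 would be a strong electrophile under attack from O8. It expected C2 to supply the nucleophilic end and to bond to C6. It argued that the difluoromethyl group should make C6 a better target for C2 and should make O8 a poorer donor toward C1. The fluorine on C2 was thought to sharpen C1 as an electrophile. The forecaster judged that these pushes would pull against each other. It reasoned that an uncatalysed gas-phase reaction of two molecules would also pay an entropic cost in the free energy barrier. It guessed one figure for that barrier from all of this.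

For the saddle point it expected strongly uneven bond formation, with the carbon-oxygen bond ahead of the carbon-carbon bond. It guessed a distance for each, with C2-C6 the long one. The forecaster reasoned that the first bond would be largely formed while the second was only beginning. It argued that ring closure would still need considerable further motion, and that the saddle point would therefore be central overall.

Now to the calculation. Along the path the bonds change in one stage. Start with the carbon-carbon contact: the optimised structure has a C2-C6 distance of 2.31 Å at the transition state. The forecast of 2.30 Å for C2-C6 was 0.01 Å too short, which counts as a hit. The other new bond stands at a C1-O8 distance of 1.97 Å. The forecast of 1.75 Å for C1-O8 was 0.22 Å too short. For scale, the same two bonds reach a C2-C6 distance of 1.54 Å at the product end of the path and a C1-O8 distance of 1.38 Å.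

How far has each bond got? Bond orders are Wiberg bond orders in the IAO basis and charges are IAO charges, at B3LYP-D3(BJ)/def2-SVP. The two forming bonds show a C2-C6 bond order of 0.24 at the transition state and a C1-O8 bond order of 0.29. The other two changing bonds stand at a C2-C1 bond order of 1.38 and a C6-O8 bond order of 1.54. Put as progress, C2-C6 stands at 25% of its change in bond order, and C1-O8 stands at 27% of its change in bond order. At the transition state, C1-O8 and C2-C6 are about equally far along, with a synchronicity of 0.97 at the transition state. Bond formation is thus more even, and C1-O8 less fully formed, than the forecaster expected. On average the two forming bonds stand at 26% of their change in bond order at the transition state. The blind forecast that the transition state would be central does not hold: the saddle point is early.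

Next, the charges, atom by atom. The path opens with C1 with a charge of 0.39 e at the reactant end of the path, and the saddle point has C1 with a charge of 0.42 e at the transition state. Its neighbour starts as C2 with a charge of -0.05 e at the reactant end of the path and goes on to C2 with a charge of -0.02 e at the transition state. On the other molecule, the path opens with C6 with a charge of 0.25 e at the reactant end of the path, and the saddle point has C6 with a charge of 0.20 e at the transition state. Its oxygen starts as O8 with a charge of -0.35 e at the reactant end of the path and goes on to O8 with a charge of -0.39 e at the transition state. Per molecule, partner A has given up 0.07 e of charge at the transition state, and partner B has taken up 0.07 e of charge at the transition state.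

The frontier orbitals of the separate molecules belong here too. Partner A has the HOMO of partner A at -6.6 eV at B3LYP-D3(BJ)/def2-SVP and the LUMO of partner A at -2.3 eV at B3LYP-D3(BJ)/def2-SVP. Partner B has the HOMO of partner B at -7.9 eV at B3LYP-D3(BJ)/def2-SVP and the LUMO of partner B at -1.9 eV at B3LYP-D3(BJ)/def2-SVP. Crossing between them, the gap from the HOMO of partner B to the LUMO of partner A at B3LYP-D3(BJ)/def2-SVP, 5.6 eV, is larger than the gap from the HOMO of partner A to the LUMO of partner B at B3LYP-D3(BJ)/def2-SVP, 4.7 eV.

Energies last. Unless something else is named, an energy here is a free energy (harmonic, 1 M) at ωB97M-V/def2-TZVP on geometries from B3LYP-D3(BJ)/def2-SVP in the gas phase, and a barrier is counted from the separated molecules. Across the whole step the calculation gives a -31.2 kcal/mol reaction energy in free energy (harmonic, 1 M) between the separate, relaxed molecules of the two sides at ωB97M-V/def2-TZVP//B3LYP-D3(BJ)/def2-SVP in the gas phase. A check with continuum models comes next. Going from the gas phase to the SMD (solvation model based on density) continuum model of acetonitrile at B3LYP-D3(BJ)/def2-SVP, in electronic energy, moves the barrier, counted from the separated molecules, by 0.2 kcal/mol, which counts as about the same. Going from the gas phase to the SMD (solvation model based on density) continuum model of toluene at B3LYP-D3(BJ)/def2-SVP, in electronic energy, moves the barrier, counted from the separated molecules, by 0.2 kcal/mol, which counts as about the same. As for the barrier itself, on the geometries optimised at B3LYP-D3(BJ)/def2-SVP, the saddle point's and those of the minima on both sides, the barrier in free energy (harmonic, 1 M) above the separated molecules in the gas phase comes to 20.5 kcal/mol at B3LYP-D3(BJ)/def2-SVP, 18.8 kcal/mol at B3LYP-D3(BJ)/6-31G(d), 26.2 kcal/mol at M06-2X/6-311+G(d,p), 22.8 kcal/mol at M06-2X/6-31G(d) and 24.6 kcal/mol at ωB97M-V/def2-TZVP. The blind forecast of 32.0 kcal/mol for the barrier in free energy (harmonic, 1 M) above the separated molecules at ωB97M-V/def2-TZVP//B3LYP-D3(BJ)/def2-SVP in the gas phase was 7.4 kcal/mol too high.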